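Look first at what sits on the reacting atoms. The diene `CC[C:3]1=[CH:8][CH:1]=[CH:5]C1` is a ring of five carbons. Its end carbon C3 carries an ethyl group, and its other end carbon C5 carries a hydrogen. Between them lie C8 and C1, each with one hydrogen, and on the other side a ring methylene links C3 to C5. Its partner `[CH2:9]=[C:4](F)C=O` has a double bond between two carbons: C4 carries the fluorine and the formyl group, and C9 is a bare methylene end.

What has to happen? However the two molecules meet, two new bonds form, one at each end of the diene. C3-C8 drops to a single bond, as do C1-C5 and C4-C9, and C8-C1 rises to a double bond.

Where is the fork, then? It lies in which end meets which. Take `CC[C:3]1=[CH:8][CH:1]=[CH:5]C1.O=C[C:4](F)=[CH2:9]>>CC[C@:3]12C[C@H:5]([CH:1]=[CH:8]1)[CH2:9][C@@:4]2(F)C=O`, an ortho case: C3-C4 and C5-C9 form, joining the ethyl-bearing carbon to the carbon with fluorine and formyl, and the hydrogen-bearing C5 to the methylene end. Now take `CC[C:3]1=[CH:8][CH:1]=[CH:5]C1.O=C[C:4](F)=[CH2:9]>>CC[C@:3]12C[C@H:5]([CH:1]=[CH:8]1)[C@@:4](F)(C=O)[CH2:9]2`, a meta case: C3-C9 and C5-C4 form, joining the ethyl-bearing carbon to the methylene end instead. Each pairing comes as endo and as exo, four paths in all: exo ortho, endo meta, exo meta and endo ortho. On each of them the reacting atoms form a ring of six atoms at the transition state, with the carbonyl of the formyl group s-cis to the reacting C4-C9 double bond.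

What can you say from the structures alone? Picture a forecaster with the drawings in hand and no numbers. The forecaster reasoned that the ethyl group on C3 would enrich the opposite end C5. It reasoned that the formyl group would drain electron density from C9. The forecaster judged that C5 meeting C9 would be the best frontier-orbital match, and that the ortho pairing would beat the meta pairing. The forecaster argued that the endo shape would give the formyl group contact with the developing pi system on both pairings. The forecaster expected that the barriers would rise from endo ortho through exo ortho and endo meta to exo meta.

Unless something else is named, an energy here is an electronic energy at ωB97M-V/def2-TZVP on geometries from B3LYP-D3(BJ)/def2-SVP in the gas phase, and a barrier is counted from the separated molecules. The blind forecast that the barriers would rise in the order the endo ortho path, the exo ortho path, the endo meta path and the exo meta path does not hold: in rising order of the barrier in electronic energy above the separated molecules at ωB97M-V/def2-TZVP//B3LYP-D3(BJ)/def2-SVP in the gas phase: the exo ortho path, 11.1 kcal/mol, and the exo meta path, 11.4 kcal/mol, and the endo ortho path, 11.5 kcal/mol, about the same; the endo meta path, 12.8 kcal/mol.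

Now go to the transition states, one path at a time. By bond order is meant the Wiberg bond order in the IAO basis, at B3LYP-D3(BJ)/def2-SVP. Start with the exo ortho path. Its saddle point shows 2.72 Å for C3-C4 and 1.99 Å for C5-C9 at the transition state of the exo ortho path. On average the two forming bonds stand at 33% of their change in bond order. What about the endo meta path? There you find 2.05 Å for C3-C9 and 2.44 Å for C5-C4 at the transition state of the endo meta path. On average the two forming bonds stand at 37% of their change in bond order. Turn to the exo meta path, with 2.04 Å for C3-C9 and 2.47 Å for C5-C4 at the transition state of the exo meta path. On average the two forming bonds stand at 36% of their change in bond order. The endo ortho path has 2.63 Å for C3-C4 and 2.00 Å for C5-C9 at the transition state of the endo ortho path. On average the two forming bonds stand at 34% of their change in bond order.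

Back to the energies: set the exo ortho path beside the other three. The barrier in electronic energy above the separated molecules at ωB97M-V/def2-TZVP//B3LYP-D3(BJ)/def2-SVP in the gas phase of the exo ortho path and that of the exo meta path lie 0.3 kcal/mol apart, which counts as about the same. The exo ortho path and the exo meta path lie too close to name a winner. And beside the endo ortho path? The barrier in electronic energy above the separated molecules at ωB97M-V/def2-TZVP//B3LYP-D3(BJ)/def2-SVP in the gas phase of the exo ortho path and that of the endo ortho path lie 0.4 kcal/mol apart, which counts as about the same. And the endo meta path? The barrier in electronic energy above the separated molecules at ωB97M-V/def2-TZVP//B3LYP-D3(BJ)/def2-SVP in the gas phase of the endo meta path lies 1.7 kcal/mol above that of the exo ortho path.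

What about the products? In rising order of the reaction energy in electronic energy between the separate, relaxed molecules of the two sides at ωB97M-V/def2-TZVP//B3LYP-D3(BJ)/def2-SVP in the gas phase: the exo meta path, -32.5 kcal/mol, and the exo ortho path, -32.0 kcal/mol, and the endo meta path, -31.9 kcal/mol, and the endo ortho path, -31.9 kcal/mol, about the same.

Which forming bond is further on at each transition state? For the ortho pairing, C5-C9 is further along than C3-C4 at the transition state of the exo ortho path, and C5-C9 is further along than C3-C4 at the transition state of the endo ortho path. For the meta pairing, C3-C9 is further along than C5-C4 at the transition state of the exo meta path, and C3-C9 is further along than C5-C4 at the transition state of the endo meta path. Where do these saddle points stand on the way to the products? The transition state is early in all four paths. And how evenly do the two forming bonds share the work? In rising order of the synchronicity at the transition state: the exo ortho path, 0.49, and the endo ortho path, 0.52, about the same; the exo meta path, 0.66, and the endo meta path, 0.68, about the same.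

You can also read the barriers at the method that made the geometries. The calculation has a barrier on the exo ortho path of 3.1 kcal/mol in electronic energy above the separated molecules at B3LYP-D3(BJ)/def2-SVP in the gas phase. Beside it stands a barrier on the endo meta path of 6.4 kcal/mol in electronic energy above the separated molecules at B3LYP-D3(BJ)/def2-SVP in the gas phase. Then comes a barrier on the exo meta path of 4.8 kcal/mol in electronic energy above the separated molecules at B3LYP-D3(BJ)/def2-SVP in the gas phase. Next to these you have a barrier on the endo ortho path of 3.8 kcal/mol in electronic energy above the separated molecules at B3LYP-D3(BJ)/def2-SVP in the gas phase.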